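How high is the barrier when the two joined rings of this compound swing past each other? Start with the drawing.

`[C@@H:3]([c:1]1[c:5](-[c:7]2[cH:10]cc(Cl)c[c:9]2[Cl:8])[cH:4][nH]c1)(n1ccnc1)c1ccc(Cl)c(Cl)c1`

Behind both geometries and energies stands a neural network potential named OrbMol v2. The core is a five-membered pyrrole ring whose nitrogen carries a hydrogen. The two groups that matter sit on neighbouring carbons of that ring. C5 holds a dichlorophenyl ring through the bond C5-C7, with one chlorine on C9 and the other across the ring from C7. C1 holds a single carbon that bears H3, an imidazole ring joined through nitrogen, and a second dichlorophenyl ring. Those two rings hang from the branch on C1 and travel with the pyrrole. The bond C5-C7 is the axis. The motion is a biaryl-type turn through the plane. Of the four atoms beside the axis, C4 bears a hydrogen, C1 bears a branched alkyl carbon, C10 bears a hydrogen and C9 bears a chlorine.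

The drawing leaves several things open. Which atoms meet when the two rings line up? What gaps remain on the two edges at the top of the path? Does the axis bond hold its length, and does the outer angle at C7 open? Does the molecule finish at the energy where it began?

Take the shape first. In the flat form C1 lines up with C10, and C4 with C9. At the saddle point the angle between the two ring planes comes to 1°; it is about 70° before the turn and about 65° after the turn. The torsion angle C1-C5-C7-C9 is 178° at the transition state. On the edge where C1 faces C10, the closest contact at the saddle point is H3···H10 at 1.90 Å. Where C4 passes C9, H4···Cl8 closes to 2.39 Å at the saddle. C5-C7 stays at 1.48 Å throughout. The angle C5-C7-C9 reads 126° at the saddle, against 122° before the turn and 123° after the turn.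

Now the energies. The scale is gas-phase electronic energy, from the starting form. The path takes a climb of 8.2 kcal/mol to the saddle point. The path started from one initial conformer. The second minimum sits 1.6 kcal/mol above the first. That minimum carries a return barrier of 6.6 kcal/mol. The passage with C1 facing C9 was not computed. That leaves the origin of the figures to state. The potential was trained to match ωB97M-V in def2-TZVPD.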